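`C[CH2:4]\[CH:9]=[CH:5]/[CH:11]=[CH:6]\[CH:1]=[CH:3]\Cl`

A: Read the ends of the chain. C4 carries a methyl group and two hydrogens, one of them H4. C3, at the other end, carries the chlorine and one hydrogen.

B: And between them?

A: Three double bonds in a row, C9-C5, C11-C6 and C1-C3, with C4 joined to C9 by a single bond. Here is the step as drawn: `C[CH2:4]\[CH:9]=[CH:5]/[CH:11]=[CH:6]\[CH:1]=[CH:3]\Cl>>C/[CH:4]=[CH:9]/[CH:5]=[CH:11]\[CH:6]=[CH:1]/[CH2:3]Cl`.

B: Which bonds have to change?

A: H4-C4 breaks and H4-C3 forms. The hydrogen travels from one end of the chain to the other. C4-C9, C5-C11 and C6-C1 each rise to a double bond, and C9-C5, C11-C6 and C1-C3 each drop to a single bond. C3 ends up with two hydrogens beside the chlorine, and C4 keeps one hydrogen beside the methyl group. As drawn, from left to right, this step is a [1,7]-sigmatropic hydrogen shift.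

B: So what is the barrier of this step? From which minimum is it counted, at which level, and does a continuum solvent move it? And where does the step end on the energy scale?

A: Take the convention first: energies are given in electronic energy at ωB97M-V/def2-TZVP//B3LYP-D3(BJ)/def2-SVP in the gas phase, unless something else is named, and a barrier is counted from the reactant at its lowest located minimum. For this step the calculation finds a 28.3 kcal/mol barrier in electronic energy above the reactant at its lowest located minimum at ωB97M-V/def2-TZVP//B3LYP-D3(BJ)/def2-SVP in the gas phase.

B: The path has a minimum of its own at the reactant end. What does the count from there come to?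

A: From there the step shows a 23.5 kcal/mol barrier in electronic energy above the minimum at the reactant end of the path at ωB97M-V/def2-TZVP//B3LYP-D3(BJ)/def2-SVP in the gas phase.

B: Keep the geometries and change the level. What does each one give?

A: With the saddle point and the minima on both sides kept as optimised at B3LYP-D3(BJ)/def2-SVP, the barrier in electronic energy above the reactant at its lowest located minimum in the gas phase comes to 22.1 kcal/mol at B3LYP-D3(BJ)/def2-SVP, 24.2 kcal/mol at B3LYP-D3(BJ)/def2-TZVP, 20.5 kcal/mol at PBE0-D3(BJ)/def2-SVP, 26.5 kcal/mol at ωB97X-D/def2-TZVP and 28.3 kcal/mol at ωB97M-V/def2-TZVP.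

B: And each shift against the level of the geometries?

A: Set against B3LYP-D3(BJ)/def2-SVP, B3LYP-D3(BJ)/def2-TZVP//B3LYP-D3(BJ)/def2-SVP raises the barrier, counted from the reactant at its lowest located minimum, by 2.1 kcal/mol, both in electronic energy in the gas phase.

B: And the other two?

A: For one, set against B3LYP-D3(BJ)/def2-SVP, PBE0-D3(BJ)/def2-SVP//B3LYP-D3(BJ)/def2-SVP lowers the barrier, counted from the reactant at its lowest located minimum, by 1.6 kcal/mol, both in electronic energy in the gas phase. For the other, set against B3LYP-D3(BJ)/def2-SVP, ωB97X-D/def2-TZVP//B3LYP-D3(BJ)/def2-SVP raises the barrier, counted from the reactant at its lowest located minimum, by 4.4 kcal/mol, both in electronic energy in the gas phase.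

B: Now the continuum solvents. What happens with the polar one?

A: Going from the gas phase to a conductor-like polarizable continuum model of acetonitrile at B3LYP-D3(BJ)/def2-SVP, in electronic energy, moves the barrier, counted from the reactant at its lowest located minimum, by 0.5 kcal/mol, which counts as about the same, and going from the gas phase to the SMD (solvation model based on density) continuum model of acetonitrile at B3LYP-D3(BJ)/def2-SVP, in electronic energy, moves the barrier, counted from the reactant at its lowest located minimum, by 0.4 kcal/mol, which counts as about the same.

B: And the other solvent?

A: Going from the gas phase to a conductor-like polarizable continuum model of toluene at B3LYP-D3(BJ)/def2-SVP, in electronic energy, moves the barrier, counted from the reactant at its lowest located minimum, by 0.3 kcal/mol, which counts as about the same, and going from the gas phase to the SMD (solvation model based on density) continuum model of toluene at B3LYP-D3(BJ)/def2-SVP, in electronic energy, moves the barrier, counted from the reactant at its lowest located minimum, by 0.1 kcal/mol, which counts as about the same.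

B: Where does the step lead?

A: The step shows a reaction energy of -1.4 kcal/mol in electronic energy between the minima at the two ends of the path at ωB97M-V/def2-TZVP//B3LYP-D3(BJ)/def2-SVP in the gas phase. It also shows a reaction energy of -0.6 kcal/mol in electronic energy between the minima at the two ends of the path at B3LYP-D3(BJ)/def2-SVP in the gas phase.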